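`C/[CH:5]=[CH:4]/C.N#Cc1cccc([C:9](=[O:7])[O:1][OH:6])c1`

What does exchanging the 4-chlorophenyl group for the 3-cyanophenyl group do to the barrier and to the transition state when a peroxy acid hands an oxygen atom to the alkene `C/C=C/C`? The single change sits on C9: the 3-cyanophenyl member uses `N#Cc1cccc([C:9](=[O:7])[O:1][OH:6])c1`, the 4-chlorophenyl member uses `Clc1ccc([C:9](=[O:7])[O:1][OH:6])cc1`, and the alkene is the same in both. For the 3-cyanophenyl member the reaction is drawn as `C/[CH:5]=[CH:4]/C.N#Cc1cccc([C:9](=[O:7])[O:1][OH:6])c1>>C[C@H:5]1[C@H:4](C)[O:6]1.N#Cc1cccc([C:9]([OH:7])=[O:1])c1`. C5-O6 and C4-O6 form, H6-O7 forms, and O6-O1 and O6-H6 break. The aryl group is bonded to C9, and C9 is bonded to O1 and O7, the atoms that lose O6 and gain H6. Its place is next to the reacting oxygens, and no bond to C9 itself forms or breaks.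

Three things are open. How high is the barrier in each member? How far have O6-O1 and the hydrogen shift between O6 and O7 come at the transition state? And do the two new bonds to the alkene carbons, C5-O6 and C4-O6, differ between the members?

The barrier question comes now. What follows is electronic energy at ωB97M-V/def2-TZVP on geometries from B3LYP-D3(BJ)/def2-SVP in the gas phase, with each barrier counted from the separated molecules, wherever nothing else is named. Going from the 4-chlorophenyl member to the 3-cyanophenyl member lowers the barrier in electronic energy above the separated molecules at ωB97M-V/def2-TZVP//B3LYP-D3(BJ)/def2-SVP in the gas phase by 1.4 kcal/mol, from 19.5 kcal/mol to 18.1 kcal/mol.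

The transition states come next, one bond at a time. Bond orders are Wiberg bond orders in the IAO basis, at B3LYP-D3(BJ)/def2-SVP. On the path as a whole, the transition state is early in both members. The optimised structures have C5-O6 at 2.14 Å and C4-O6 at 2.11 Å and H6-O7 at 1.67 Å and O6-H6 at 1.00 Å and O6-O1 at 1.80 Å at the transition state of the 3-cyanophenyl member, and C5-O6 at 2.09 Å and C4-O6 at 2.13 Å and H6-O7 at 1.64 Å and O6-H6 at 1.01 Å and O6-O1 at 1.81 Å at the transition state of the 4-chlorophenyl member.

The group stands on C9, and O1 is bonded to C9. The next bond to ask about is O6-O1. Set against H6-O7, at the transition state of the 3-cyanophenyl member, H6-O7 is less advanced than O6-O1, and O6-O1 is further along than H6-O7 at the transition state of the 4-chlorophenyl member. Set against O6-H6, at the transition state of the 3-cyanophenyl member, O6-H6 is less advanced than O6-O1, and at the transition state of the 4-chlorophenyl member, O6-O1 is further along than O6-H6. The hydrogen passes from O6 to O7. O6-H6 at the transition state of the 3-cyanophenyl member, 1.00 Å, is shorter than H6-O7, 1.67 Å; H6-O7 at the transition state of the 4-chlorophenyl member, 1.64 Å, is longer than O6-H6, 1.01 Å. Several of the distances can be laid side by side. The two members are about the same in the C4-O6 distance, the O6-H6 distance, the O6-O1 distance, the mean share of their change in bond order that the several forming and breaking bonds have made and the synchronicity, all at the transition state.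

Now C5-O6, the bond at the alkene. C5-O6 at the transition state of the 3-cyanophenyl member, 2.14 Å, is longer than that bond at the transition state of the 4-chlorophenyl member, 2.09 Å. Within each member, at the transition state of the 3-cyanophenyl member, C4-O6 and C5-O6 are about equally far along, and C5-O6 and C4-O6 are about equally far along at the transition state of the 4-chlorophenyl member. Each of these bonds can be set against the hydrogen transfer. C4-O6 is further along than H6-O7 at the transition state of the 3-cyanophenyl member, and at the transition state of the 4-chlorophenyl member, H6-O7 is less advanced than C5-O6.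

The step ends in the epoxide `C[C@@H]1O[C@H]1C` and the carboxylic acid `N#Cc1cccc(C(=O)O)c1` for the 3-cyanophenyl member. The reaction energy in electronic energy between the separate, relaxed molecules of the two sides at ωB97M-V/def2-TZVP//B3LYP-D3(BJ)/def2-SVP in the gas phase for the 4-chlorophenyl member, -53.2 kcal/mol, and that for the 3-cyanophenyl member, -53.8 kcal/mol, are about the same. Beside the first pair of barriers stands a second pair: the barrier in electronic energy above the separated molecules at B3LYP-D3(BJ)/def2-SVP in the gas phase for the 4-chlorophenyl member, 9.1 kcal/mol, is higher than that for the 3-cyanophenyl member, 7.8 kcal/mol.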